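What does the tert-butyl radical do to the substrate, and how high is the barrier of that step? The groups around the reacting atoms stand in the drawing: `c1c(C[C:7](c2cc(c(OC)c(OC)c2)OC)=[CH2:3])cc(c(OC)c1)OC.C[C:6](C)C>>COc1c(c(OC)cc([C:7]([CH2:3][C:6](C)(C)C)Cc2ccc(c(OC)c2)OC)c1)OC`. C7 bears a trimethoxyphenyl ring and a dimethoxybenzyl group, C3 is a methylene carbon doubly bonded to C7, and C6 is the radical carbon, with three methyl groups. C3-C6 forms, and C3-C7 drops to a single bond. The radical centre in the product sits on C7. The drawing shows an addition of a carbon radical to the methylene carbon of a vinyl arene.

The forecaster reasoned that a new sigma bond replacing a pi bond should release energy and that the transition state should be early, with a long forming bond. It expected the developing benzylic delocalisation to reduce the barrier. The forecaster argued that the methoxy groups should make the alkene electron-rich, so a nucleophilic radical would have a poor polar match with it. It also expected some attraction between the partners to be lost at the transition state, which would add to the barrier.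

The optimised structures show C3-C6 at 2.32 Å at the saddle and C3-C7 at 1.36 Å in the transition state. The forecast of 2.31 Å for C3-C6 is 0.01 Å shorter than the calculated value. The geometry on either side has C3-C7 of length 1.33 Å in the path's first minimum, C3-C7 at 1.50 Å at the end of the path and C3-C6 at 1.55 Å at the product end of the path.

Now for the energy: values are gas-phase electronic energy, counted from the complex of both partners. Structures and energies come from a neural network potential named OrbMol v2. The calculation arrives at a barrier that comes to 5.5 kcal/mol. The blind guess of 8.0 kcal/mol for the barrier lies 2.5 kcal/mol over the calculated value. Finally, the step comes with a -27.4 kcal/mol reaction energy between the two end minima. The start is one located arrangement of the partners, in one conformer, which need not be the lowest. The potential aims to copy ωB97M-V in def2-TZVPD.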